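On the alkene `COC[C:8](C(=O)OC)=[CH2:1]` the two carbons of the double bond carry different groups. C8 bears a methyl ester group, joined through its carbonyl carbon, and a methoxymethyl group, joined through its methylene carbon, and it carries no hydrogen. C1 is a bare methylene end with two hydrogens. The ether oxygen of the methoxymethyl group stands one carbon away from C8, and the two oxygens of the ester group stand on the carbon next to C8. The partner `[N-:6]=[N+:3]=[O:7]` is an unbranched chain of three atoms. N3 in the middle carries the formal positive charge, N6 at one end carries the formal negative charge, and O7 at the other end is formally neutral. Neither end of the chain bears a substituent. The whole change as drawn is `[N-:6]=[N+:3]=[O:7].COC[C:8](C(=O)OC)=[CH2:1]>>COC[C@@:8]1(C(=O)OC)[O:7][N:3]=[N:6][CH2:1]1`. The step drawn here, read from left to right, is a 1,3-dipolar cycloaddition of nitrous oxide to an alkene.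

Two bonds form between the partners. O7-C8 joins the oxygen end of the chain to the carbon that bears the ester and methoxymethyl groups, and N6-C1 joins the nitrogen end of the chain to the methylene end of the alkene. No bond is drawn as breaking. C8-C1 drops to a single bond, and O7-N3 drops to a single bond. Between N3 and N6 a double bond is drawn on both sides of the arrow, and the formal charges on these two atoms are gone from the drawn product. That product, `COC[C@@:8]1(C(=O)OC)[O:7][N:3]=[N:6][CH2:1]1`, is a five-membered ring that runs from O7 through N3, N6, C1 and C8 back to O7. C8 now holds four different neighbours, O7, C1, the ester carbon and the methoxymethyl carbon, and it is drawn as a stereocentre of one configuration. C1 is a ring methylene between N6 and C8. The ester and methoxymethyl groups stay on C8, outside the ring. At the saddle point the reacting atoms form a ring of five atoms, and the ester carbonyl group is s-cis to the reacting double bond C8-C1. The path was followed from that saddle point down to both ends. How far along this path does the saddle point lie?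

A bond's progress is the share made of its change in Wiberg bond order from end to end of the path; the energies, electronic, in the gas phase, at B3LYP-D3(BJ)/def2-SVP, count from the complex of the two partners. The barrier comes to 27.2 kcal/mol, the reaction energy to 0.0 kcal/mol. The saddle point in numbers: O7-C8 2.16 Å (bond order 0.28) and N6-C1 1.91 Å (bond order 0.50). The 71 steps of its class, computed alike, have a median of 42% for how far the two forming bonds have come at the saddle point, and eight of ten lie between 39% and 46%; here it is 40% on the mean: this step lies at the lower edge of that span, within a point of its end. Up to a reaction energy of +0.9 kcal/mol, their median, these steps make up the half with the lower reaction energies, with saddle points at a median of 40%; the other half at 44%: in this class the bonds have come less far at the saddle points of the steps with the lower reaction energies; this step is of the half with the lower reaction energies. Taken class by class, 87 classes computed alike: the classes' saddle points lie at a median of 27% in the third with the most downhill median reaction energies (-107.9 kcal/mol to -31.5 kcal/mol), 39% in the middle third, 51% in the third at the uphill end (-9.5 kcal/mol to +39.7 kcal/mol); this step's class, at +0.9 kcal/mol, belongs to the last third; for related steps textbooks know this direction, the more downhill the earlier the saddle point, as the Hammond postulate. In this step's class the bonds have come within 4 points of the class's median in eight of ten or more of the steps: so much to allow for on a next step of the class; less far the lower that next step's reaction energy. At the more reliable ωB97M-V/def2-TZVP the median reaction energy for this step's class would be about -5 kcal/mol in place of +0.9 kcal/mol, so over half of the steps counted for it are downhill, not uphill.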